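In `C/[C:9](N)=[C:5](\O)[C:3]([CH:4]=O)=[CH2:6]>>C[C:9](N)([CH:4]=O)[C:5](O)=[C:3]=[CH2:6]`, C9-C4 forms and C3-C4 breaks. C4, the aldehyde carbon, moves from C3 to C9. C5-C9 drops to a single bond. C5-C3 rises to a double bond. At the transition state, four of the five labelled atoms form a ring, and a bond that changes only in its computed order lies outside it.

That is the amino member. Its partner is the hydroxy member, `[CH2:6]=[C:3]([CH:4]=O)/[C:5](O)=[C:9](/C)O`. One group differs, and it stands on C9. C9 is an atom that takes on the new bond. Two things are open. What does the swap do to the barrier? And what happens to each of the two bonds, C9-C4 and C3-C4?

I start with the energy. Energies are given in electronic energy at ωB97M-V/def2-TZVP//B3LYP-D3(BJ)/def2-SVP in the gas phase, unless something else is named, and a barrier is counted from the minimum at the reactant end of the path. For the swap on C9, from the amino member to the hydroxy member the barrier in electronic energy above the minimum at the reactant end of the path at ωB97M-V/def2-TZVP//B3LYP-D3(BJ)/def2-SVP in the gas phase goes down by 1.2 kcal/mol, from 67.7 kcal/mol to 66.5 kcal/mol.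

Now I open the two transition states. Charges are IAO charges and bond orders are Wiberg bond orders in the IAO basis, at B3LYP-D3(BJ)/def2-SVP. The group stands on C9. The next bond to ask about is C9-C4. How far has it come? The share of its change in bond order that C9-C4 has made at the transition state of the amino member, 70%, is smaller than that at the transition state of the hydroxy member, 79%. Then the bond that breaks. How far has C3-C4 come? The share of its change in bond order that C3-C4 has made at the transition state of the amino member, 43%, is larger than that at the transition state of the hydroxy member, 31%.

I check each member on its own. At the transition state of the amino member, C9-C4 is further along than C3-C4. I turn to the hydroxy member: C9-C4 is further along than C3-C4 at the transition state of the hydroxy member. As for the place on the path, the transition state is central in both members.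

Now the charges on the two atoms that join. C9 carries the group. The charge on C9 at the transition state of the amino member, 0.05 e, is more negative than that at the transition state of the hydroxy member, 0.15 e. C4 is the atom that moves. The charge on C4 at the transition state of the amino member, 0.18 e, is more positive than that at the transition state of the hydroxy member, 0.15 e.

Where does the step end? The reaction energy in electronic energy between the minima at the two ends of the path at ωB97M-V/def2-TZVP//B3LYP-D3(BJ)/def2-SVP in the gas phase for the amino member, 14.9 kcal/mol, is lower than that for the hydroxy member, 17.8 kcal/mol.

I also note the numbers from the geometry's own method. I write down a barrier for the amino member of 71.0 kcal/mol in electronic energy above the minimum at the reactant end of the path at B3LYP-D3(BJ)/def2-SVP in the gas phase. Beside it I write a barrier for the hydroxy member of 69.7 kcal/mol in electronic energy above the minimum at the reactant end of the path at B3LYP-D3(BJ)/def2-SVP in the gas phase.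

Does the progress of C3-C4 go along with the barrier here?

In this pair the lower barrier in electronic energy above the minimum at the reactant end of the path at ωB97M-V/def2-TZVP//B3LYP-D3(BJ)/def2-SVP in the gas phase goes with the smaller share of its change in bond order that C3-C4 has made at the transition state.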